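A: The step as drawn is `CN(C)C(=O)[c:4]1[cH:10]cc[c:7]([O:8][CH2:1][CH:9]=[CH2:11])[cH:2]1>>CN(C)C(=O)[C:4]1=[CH:10]C=C[C:7](=[O:8])[C@@H:2]1[CH2:11][CH:9]=[CH2:1]`. The ring carbon C7 carries the ether oxygen O8, and O8 carries the allyl chain through its methylene end C1. The ring carbon C2 stands between C7 and C4, and C4 bears the dimethylamide group.

B: So C2 has the amide-bearing carbon on one side and the oxygen-bearing carbon on the other. Which bonds change?

A: C2-C11 forms and O8-C1 breaks. In the drawn product C7-O8 rises to a double bond, and C1-C9 rises to a double bond. C9-C11 drops to a single bond. Inside the ring, C2-C7 and C4-C2 each drop to a single bond, and C10-C4 rises to a double bond.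

A: The step drawn here, read from left to right, is a Claisen-type [3,3]-sigmatropic rearrangement of an allyl vinyl or allyl aryl ether, sulfide or amine.

B: What shape has the saddle point?

A: A boat, with six of the labelled atoms in the ring.

B: And what would one expect from the structures alone?

A: The forecaster reasoned that giving up the aromatic ring would dominate both the barrier and the reaction energy. It expected a boat to lie above a chair, with eclipsing and poorer orbital overlap. It assumed that the boat's cost would come on top of a chair barrier typical of an unactivated allyl aryl ether. It also expected an uphill step, softened by the conjugating dimethylamide group and by the strong new carbonyl.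

B: Fix the terms, then. How high is the climb?

A: Energies are given in electronic energy at ωB97M-V/def2-TZVP//B3LYP-D3(BJ)/def2-SVP in the gas phase and a barrier is counted from the reactant at its lowest located minimum, unless something else is named. The calculation finds a barrier that comes to 42.4 kcal/mol in electronic energy above the reactant at its lowest located minimum at ωB97M-V/def2-TZVP//B3LYP-D3(BJ)/def2-SVP in the gas phase. The blind forecast of 37.0 kcal/mol for the barrier in electronic energy above the reactant at its lowest located minimum at ωB97M-V/def2-TZVP//B3LYP-D3(BJ)/def2-SVP in the gas phase was 5.4 kcal/mol too low.

B: Is there a second place to start the count?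

A: Yes, the path's own end, with a barrier that comes to 42.2 kcal/mol in electronic energy above the minimum at the reactant end of the path at ωB97M-V/def2-TZVP//B3LYP-D3(BJ)/def2-SVP in the gas phase.

B: What do other levels give on the same geometries?

A: On the geometries optimised at B3LYP-D3(BJ)/def2-SVP, the saddle point's and those of the minima on both sides, the barrier in electronic energy above the reactant at its lowest located minimum in the gas phase comes to 35.1 kcal/mol at B3LYP-D3(BJ)/def2-SVP, 37.0 kcal/mol at B3LYP/6-31G(d), 40.8 kcal/mol at ωB97X-D/6-311+G(d,p), 43.6 kcal/mol at ωB97X-D/def2-SVP and 42.4 kcal/mol at ωB97M-V/def2-TZVP.

B: And each shift against the geometry's own level?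

A: Taking them in turn, going from B3LYP-D3(BJ)/def2-SVP to B3LYP/6-31G(d)//B3LYP-D3(BJ)/def2-SVP, in electronic energy in the gas phase, raises the barrier, counted from the reactant at its lowest located minimum, by 1.9 kcal/mol. Then, going from B3LYP-D3(BJ)/def2-SVP to ωB97X-D/6-311+G(d,p)//B3LYP-D3(BJ)/def2-SVP, in electronic energy in the gas phase, raises the barrier, counted from the reactant at its lowest located minimum, by 5.7 kcal/mol. Then, going from B3LYP-D3(BJ)/def2-SVP to ωB97X-D/def2-SVP//B3LYP-D3(BJ)/def2-SVP, in electronic energy in the gas phase, raises the barrier, counted from the reactant at its lowest located minimum, by 8.5 kcal/mol.

B: How far does a continuum solvent move it?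

A: Going from the gas phase to a conductor-like polarizable continuum model of acetonitrile at B3LYP-D3(BJ)/def2-SVP, in electronic energy, moves the barrier, counted from the reactant at its lowest located minimum, by 0.4 kcal/mol: the two values count as about the same. Going from the gas phase to the SMD (solvation model based on density) continuum model of acetonitrile at B3LYP-D3(BJ)/def2-SVP, in electronic energy, moves the barrier, counted from the reactant at its lowest located minimum, by 0.3 kcal/mol: the two values count as about the same.

B: And the other solvent?

A: Going from the gas phase to a conductor-like polarizable continuum model of toluene at B3LYP-D3(BJ)/def2-SVP, in electronic energy, moves the barrier, counted from the reactant at its lowest located minimum, by 0.3 kcal/mol: the two values count as about the same. Going from the gas phase to the SMD (solvation model based on density) continuum model of toluene at B3LYP-D3(BJ)/def2-SVP, in electronic energy, moves the barrier, counted from the reactant at its lowest located minimum, by 0.2 kcal/mol: the two values count as about the same.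

B: Where does the step lead?

A: The step carries an 11.3 kcal/mol reaction energy in electronic energy between the minima at the two ends of the path at B3LYP-D3(BJ)/def2-SVP in the gas phase. It also carries a 10.7 kcal/mol reaction energy in electronic energy between the minima at the two ends of the path at ωB97M-V/def2-TZVP//B3LYP-D3(BJ)/def2-SVP in the gas phase. It also has a 6.9 kcal/mol reaction energy in electronic energy between the reactant and the product, each at its lowest located minimum at ωB97M-V/def2-TZVP//B3LYP-D3(BJ)/def2-SVP in the gas phase. The blind forecast of 2.0 kcal/mol for the reaction energy in electronic energy between the reactant and the product, each at its lowest located minimum at ωB97M-V/def2-TZVP//B3LYP-D3(BJ)/def2-SVP in the gas phase was 4.9 kcal/mol too low.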